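In `Cl[C:2]#[N+:4][O-:1].CO[C@H](C)[CH:3]=[O:9]>>CO[C@H](C)[C@@H:3]1[O:1][N:4]=[C:2](Cl)[O:9]1`, the groups on the reacting atoms can be read straight off the drawing. C2 carries a chlorine and is triple-bonded to N4. N4 carries the positive charge and is joined to O1, which carries the negative charge. On the aldehyde, C3 has a hydrogen and a double bond to O9, and the carbon next to it is a stereocentre bearing a methoxy group and a methyl group. As drawn, from left to right, this step is a 1,3-dipolar cycloaddition of a nitrile oxide to a carbonyl group. Two bonds form: C2-O9 joins the aldehyde oxygen to the carbon that bears chlorine, and O1-C3 joins the oxygen of the nitrile oxide to the aldehyde carbon. O9-C3 drops to a single bond, and C2-N4 goes from a triple to a double bond. The product has a new five-membered ring of C3, O1, N4, C2 and O9, with no formal charges. C3 now bears two oxygens, its hydrogen and the side chain, and it is drawn with a defined configuration. C2 bears the chlorine, O9 and a double bond to N4. Geometries from B3LYP-D3(BJ)/def2-SVP; on them electronic energies in the gas phase, barriers from the separated molecules. At M06-2X/def2-TZVP this step's barrier is 11.9 kcal/mol, at ωB97M-V/def2-TZVP 8.4 kcal/mol: a move by -3.5 kcal/mol. Over 69 steps of the class, computed alike, that change has a median of -3.2 kcal/mol; its middle eight tenths run from -3.7 kcal/mol to -2.6 kcal/mol: this step lies inside that span. For a next step of this class computed alike, add the class's median to its barrier at M06-2X/def2-TZVP and allow 0.6 kcal/mol either way for the barrier at ωB97M-V/def2-TZVP: the sum lay that near in eight of ten or more of the steps counted. With nothing added this step's barriers at M06-2X/def2-TZVP and at ωB97M-V/def2-TZVP lie 3.5 kcal/mol apart; with the median added the sum reads 8.7 kcal/mol and misses by 0.3 kcal/mol: within the allowance. This step is itself among the 69 steps counted.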